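I need one bond made and one broken in `C[CH2:4]/[CH:1]=[CH:3]\[CH:6]=[CH:9]/[C:10](c1ccccc1)=[CH2:8]>>C/[CH:4]=[CH:1]/[CH:3]=[CH:6]\[CH:9]=[C:10](\c1ccccc1)[CH3:8]`: H4-C8 forms and H4-C4 breaks. C4 carries the methyl group and H4. C8 is the methylene end, attached to C10, and C10 also carries the phenyl ring. Between them the chain runs C4, C1, C3, C6, C9, C10, C8, and I walk along it bond by bond. C4-C1 rises to a double bond. C1-C3 drops to a single bond. C3-C6 rises to a double bond. C6-C9 drops to a single bond. C9-C10 rises to a double bond. C10-C8 drops to a single bond. So the chain's three double bonds each shift by one position, and H4 ends up at the far end of the chain. The step drawn here, read from left to right, is a [1,7]-sigmatropic hydrogen shift.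

The structures I work with are optimised at B3LYP-D3(BJ)/def2-SVP: the saddle point and the minima on both sides. Every other level here is a single point on those structures. What does a change of level do to the barrier? How high is the barrier at each level? And where does the product stand against the reactant at each? Energies are given in electronic energy at B3LYP-D3(BJ)/def2-SVP in the gas phase, unless something else is named, and a barrier is counted from the reactant at its lowest located minimum.

I take the shifts now. I change the functional and keep the basis set. In electronic energy in the gas phase, the change from B3LYP-D3(BJ)/def2-SVP to PBE0-D3(BJ)/def2-SVP//B3LYP-D3(BJ)/def2-SVP lowers the barrier, counted from the reactant at its lowest located minimum, by 2.1 kcal/mol. Then I change the basis set as well, still starting from the geometry's own level. In electronic energy in the gas phase, the change from B3LYP-D3(BJ)/def2-SVP to PBE0-D3(BJ)/def2-TZVP//B3LYP-D3(BJ)/def2-SVP moves the barrier, counted from the reactant at its lowest located minimum, by 0.1 kcal/mol, which counts as about the same.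

With both shifts written down, I turn to the barriers themselves, in the same order. On the geometries optimised at B3LYP-D3(BJ)/def2-SVP, the saddle point's and those of the minima on both sides, the barrier in electronic energy above the reactant at its lowest located minimum in the gas phase comes to 16.9 kcal/mol at B3LYP-D3(BJ)/def2-SVP, 14.8 kcal/mol at PBE0-D3(BJ)/def2-SVP and 16.8 kcal/mol at PBE0-D3(BJ)/def2-TZVP.

That leaves the two ends of the step, and I keep the same order of levels once more. The step starts with a -7.6 kcal/mol reaction energy in electronic energy between the separate, relaxed molecules of the two sides at B3LYP-D3(BJ)/def2-SVP in the gas phase. Next I note a -8.0 kcal/mol reaction energy in electronic energy between the separate, relaxed molecules of the two sides at PBE0-D3(BJ)/def2-SVP//B3LYP-D3(BJ)/def2-SVP in the gas phase. Last I write down a -7.7 kcal/mol reaction energy in electronic energy between the separate, relaxed molecules of the two sides at PBE0-D3(BJ)/def2-TZVP//B3LYP-D3(BJ)/def2-SVP in the gas phase. Outside that comparison, ωB97M-V/def2-TZVP, which benchmarks usually find more accurate, gives this step a barrier of 23.9 kcal/mol on the same geometries.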